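Which bonds have to be made, and which broken, between the named atoms of `CO[C:1]#[CH:5].C[S:9][OH:6]>>CO[C:1](=[CH2:5])[S@@:9](C)=[O:6]`?

As drawn, from left to right, this step is a syn addition of a sulfenic acid to an alkyne over five centres, giving the vinyl sulfoxide.

C5-H6 and C1-S9 are the two new bonds on the product side. O6-H6 is the one bond that is gone from it.

What does each molecule on the left bring to these bonds? The alkyne `[CH:5]#[C:1]OC` is a terminal one, with C1 and C5 joined by a triple bond. The sulfenic acid `C[S:9][OH:6]` offers a sulfur atom, S9, and its hydrogen, H6, sits on O6.

What sits at the reacting atoms? C1 carries the methoxy group and C5 carries one hydrogen. S9 carries a methyl group.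

What stands on the right? The vinyl sulfoxide `[CH2:5]=[C:1](OC)[S@@:9](C)=[O:6]` is a single molecule. Its C1-C5 bond is drawn double, and C5 is now a methylene end, with the former H6 as its second hydrogen. The sulfur-oxygen bond, single in the acid, is drawn double here. S9 is a stereocentre, drawn with one definite configuration.

Each reaction energy is the difference between the separate, relaxed molecules of the two sides: what the product side has, less what the reactant side has; the geometries, the harmonic frequencies and the energies all come from one level, B3LYP-D3(BJ)/def2-SVP in the gas phase; in this class two molecules become one; 298.15 K, every species an ideal gas at 1 atm.

The electronic reaction energy of this step, -35.3 kcal/mol, becomes -19.9 kcal/mol in free energy: the correction amounts to +15.4 kcal/mol.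

The entropy term alone comes to +13.5 kcal/mol: the product is one molecule where two moved and turned freely, and that motion is now vibration; the remaining +1.9 kcal/mol of the correction comes from zero-point energy and thermal enthalpy.

Whatever the class, over 22,021 computed steps in which two molecules become one, the largest with 28 non-hydrogen atoms, around a median of +18.1 kcal/mol, four in five of the corrections lie from +16.1 kcal/mol to +19.7 kcal/mol; for a similar step of a class not counted here: add 18.1 kcal/mol to its electronic reaction energy; margin 2.0 kcal/mol. That margin comes from the classes counted, most of them cycloadditions, and does not hold for every class: many steps that join two molecules add only about 15 kcal/mol.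

In this class by itself 289 steps are counted: a median correction of +15.2 kcal/mol, with four in five from +14.0 kcal/mol to +16.5 kcal/mol; this step lies inside that range.

Knowing the class sharpens the estimate: add 15.2 kcal/mol to the electronic reaction energy of a further step to reach the one in free energy, margin 1.3 kcal/mol, that range's farthest reach from its median; neither margin says how accurate a reaction energy is at this level: each measures the spread of the correction.

On this step, by the count of molecules alone, -35.3 kcal/mol plus 18.1 kcal/mol gives -17.2 kcal/mol, 2.7 kcal/mol from the computed -19.9 kcal/mol: outside the count's margin of 2.0 kcal/mol.

The class's rule on this step: -35.3 kcal/mol plus 15.2 kcal/mol gives -20.1 kcal/mol, 0.2 kcal/mol from the computed -19.9 kcal/mol, inside the class's margin of 1.3 kcal/mol; here the class's rule comes nearer.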